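`CC[C@@:6]1(c2cc(F)cc(F)c2)[CH2:9][C:2](=O)[O:3]1>>CC[C:6](c1cc(F)cc(F)c1)=[CH2:9].O=[C:2]=[O:3]`

`CC[C@@:6]1(c2ccncc2)[CH2:9][C:2](=O)[O:3]1>>CC[C:6](c1ccncc1)=[CH2:9].O=[C:2]=[O:3]`

Read from left to right, both reactions drawn here are of one class: each is a loss of carbon dioxide from a beta-lactone ([2+2] cycloreversion to an alkene).

A single group separates the two structures: the ring substituent on C6. In the 3,5-difluorophenyl member it is a benzene ring with two fluorine atoms, each meta to the carbon bonded to C6; in the 4-pyridyl member it is a pyridine ring joined to C6 through the carbon para to the ring nitrogen. All other atoms of the two reactants are identical. Each reactant is a beta-lactone built on a four-membered ring. That ring runs from C6 through C9, C2 and O3 back to C6. Besides its two ring bonds, C6 carries an ethyl group and the ring substituent; C9 is a methylene carbon, and C2 is a carbonyl carbon with an exocyclic oxygen. In both members, two ring bonds break, C9-C2 and C6-O3, and no bond forms between atoms that are unbonded in the reactant. C9-C6 rises to a double bond, and O3-C2 rises to a double bond. The changed group is attached directly to C6, a reacting atom that loses its bond to O3. One product is an alkene, in which C6 bears the ethyl group and the ring substituent and is double-bonded to the methylene carbon C9. The other product is carbon dioxide, made up of C2, O3 and the carbonyl oxygen.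

The two barriers have the same kind of zero: the reactant at its lowest located minimum; electronic energy and the level B3LYP-D3(BJ)/def2-SVP apply to every barrier here; both media use one set of geometries, optimised in the gas phase; at 1.0 kcal/mol or less a gap counts as too close to call. The 3,5-difluorophenyl member's barrier stands at 34.0 kcal/mol and the 4-pyridyl member's at 34.5 kcal/mol in the gas phase; at 0.5 kcal/mol apart the two are too close to call. The 3,5-difluorophenyl member comes to a barrier of 31.1 kcal/mol in a conductor-like polarizable continuum model of toluene, the 4-pyridyl member to one of 32.4 kcal/mol; the gap is 1.3 kcal/mol, and the lower barrier is the 3,5-difluorophenyl member's. The 3,5-difluorophenyl member's barrier moves by -2.9 kcal/mol from the gas phase to the conductor-like model of toluene, the 4-pyridyl member's by -2.1 kcal/mol; the 4-pyridyl member's barrier less the 3,5-difluorophenyl member's makes a gap of +0.5 kcal/mol before the change and of +1.3 kcal/mol after, a move of 0.8 kcal/mol. Taking the counted pairs of the class together, 196 pairs of 106 reactions, a barrier's move has a median size of 2.2 kcal/mol, a gap's move one of 0.8 kcal/mol, and eight of ten gaps move by no more than 1.6 kcal/mol; 151 of the pairs have a gap that is called in the gas phase: in the conductor-like model of toluene the order is kept in 145 of these, turned round in none and too close to call in 6; the count takes in this pair too. Should a further pair of this class come up, the gap in the gas phase carries over to the conductor-like model of toluene as it is, within 1.6 kcal/mol in eight cases of ten; a barrier by itself moves by 2.2 kcal/mol in the median, at least twice as far as a gap (0.8 kcal/mol); these numbers leave aside how near the continuum model comes to the truth. This pair's own move of the gap, 0.8 kcal/mol, lies within the 1.6 kcal/mol that covers eight cases of ten; the order of the two is too close to call in the gas phase and called in the conductor-like model of toluene, with the 3,5-difluorophenyl member the lower.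

How often such an estimate holds was counted on some computed cases of the class; for further cases it may hold less often.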